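What sits on the reacting atoms? In `N#CC[C:8](CC#N)=[S+:2][O-:7]` the carbon C8 carries two cyanomethyl groups and a double bond to S2. S2 in turn bears O7, and the drawing puts a positive formal charge on sulfur and a negative one on oxygen. In `C[C:9]#[CH:1]`, propyne, the triple bond joins C9, which bears a methyl group, to C1, which bears only a hydrogen.

Which bonds can form? C8 and O7 are the two ends of the three-atom unit, and C1 and C9 are the two ends of the triple bond, so a five-membered ring can close in two ways. On the substituted carbon at carbon path, C8-C9 and O7-C1 form, and the product is `C[C:9]1=[CH:1][O:7][S:2][C:8]1(CC#N)CC#N`. On the substituted carbon at oxygen path, C8-C1 and O7-C9 form, and the product is `C[C:9]1=[CH:1][C:8](CC#N)(CC#N)[S:2][O:7]1`. In either product C8 still carries both cyanomethyl groups, C8-S2 drops to a single bond, and the ring keeps a double bond between C1 and C9. The two products differ in which alkyne carbon stands on C8 and which on O7.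

Which pairing would the structures lead one to expect? The forecaster reasoned that the two cyanomethyl groups would draw electron density away from C8 and make it the electrophilic end. It reasoned that O7 would be the nucleophilic end, with its negative charge. The forecaster judged that the methyl group would push density toward C1 and that C9 would best carry positive character. The forecaster argued that C1 should therefore join C8 and that C9 should join O7. The forecaster thought that C8 would take the bare C1 at less cost than the methyl-bearing C9, because C8 would end up wedged between two cyanomethyl arms. It thought that oxygen would be small enough to accept the substituted carbon. The forecaster expected that the substituted carbon at oxygen path would have the lower barrier, and it guessed a size for the gap.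

Unless something else is named, an energy here is an electronic energy at ωB97M-V/def2-TZVP on geometries from B3LYP-D3(BJ)/def2-SVP in the gas phase, and a barrier is counted from the separated molecules. As for the ordering of the two barriers, the blind forecast that the substituted carbon at oxygen path would have the lower barrier holds: the barrier in electronic energy above the separated molecules at ωB97M-V/def2-TZVP//B3LYP-D3(BJ)/def2-SVP in the gas phase on the substituted carbon at oxygen path, 19.7 kcal/mol, is lower than that on the substituted carbon at carbon path, 25.2 kcal/mol. The blind forecast of 3.0 kcal/mol for the gap by which the substituted carbon at oxygen path would lie below the other, both barriers taken in electronic energy above the separated molecules at ωB97M-V/def2-TZVP//B3LYP-D3(BJ)/def2-SVP in the gas phase, came out 2.5 kcal/mol too small.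

How far apart do the two paths stand in the calculation? The barrier in electronic energy above the separated molecules at ωB97M-V/def2-TZVP//B3LYP-D3(BJ)/def2-SVP in the gas phase of the substituted carbon at carbon path lies 5.5 kcal/mol above that of the substituted carbon at oxygen path, and the substituted carbon at oxygen path is favoured over the substituted carbon at carbon path, of the paths computed.

What do the two saddle points look like? At each transition state the reacting atoms form a ring of five atoms. The optimised structure of one shows C8-C9 at 2.33 Å and O7-C1 at 2.09 Å at the transition state of the substituted carbon at carbon path. Its rival has C8-C1 at 2.17 Å and O7-C9 at 2.30 Å at the transition state of the substituted carbon at oxygen path.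

How far have the new bonds come at these two points? By bond order is meant the Wiberg bond order in the IAO basis, at B3LYP-D3(BJ)/def2-SVP. On one side, C8-C9 has covered 32% of the way to its product bond order at the transition state of the substituted carbon at carbon path, and O7-C1 has covered 29% of the way to its product bond order. On the other side, C8-C1 has covered 36% of the way to its product bond order at the transition state of the substituted carbon at oxygen path, and O7-C9 has covered 22% of the way to its product bond order. Placed on the path as a whole, the transition state is early in both paths.

What of the two products at the far end of each path? The reaction energy in electronic energy between the separate, relaxed molecules of the two sides at ωB97M-V/def2-TZVP//B3LYP-D3(BJ)/def2-SVP in the gas phase on the substituted carbon at carbon path, -51.7 kcal/mol, is higher than that on the substituted carbon at oxygen path, -56.5 kcal/mol.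

And the barriers from the method that supplied the geometries? The barrier in electronic energy above the separated molecules at B3LYP-D3(BJ)/def2-SVP in the gas phase on the substituted carbon at oxygen path, 10.1 kcal/mol, is lower than that on the substituted carbon at carbon path, 14.7 kcal/mol.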